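In the reaction as drawn, `O=[C:8]1[O:6][CH2:4][C@H:2]1c1ccccn1>>O=[C:8]=[CH:2]c1ccccn1.[O:6]=[CH2:4]`, a pyridine ring stands on C2 and a carbonyl oxygen outside the ring stands on C8. The step drawn here, read from left to right, is a [2+2] cycloreversion of a beta-lactone to a ketene and a carbonyl compound.

The reactant `O=[C:8]1[O:6][CH2:4][C@H:2]1c1ccccn1` holds a four-membered ring. Its members are C2, C4, O6 and C8, bonded in that order and closed by the bond from C8 back to C2. C2 bears one hydrogen and has a defined configuration as drawn; the pyridine ring is joined to it through the carbon next to the ring nitrogen. C4 is a methylene group between C2 and the ring oxygen O6. C8 is the lactone carbonyl carbon.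

The product side has two separate molecules. In the ketene `O=[C:8]=[CH:2]c1ccccn1`, C8 is doubly bonded to its oxygen and to C2, and C2 bears one hydrogen and the pyridine ring, with no stereocentre left at that atom. The second molecule is formaldehyde, `[CH2:4]=[O:6]`, in which C4 bears two hydrogens and is doubly bonded to O6. C2-C4 breaks, and O6-C8 breaks. No two atoms that are apart in the reactant are bonded in the products. Instead, C2-C8 rises to a double bond, and C4-O6 rises to a double bond.

Electronic energies in the gas phase are used throughout; both levels are run on one set of geometries, from B3LYP-D3(BJ)/def2-SVP; a reaction energy is the difference between the separate, relaxed molecules of the two sides. From B3LYP-D3(BJ)/def2-SVP to ωB97M-V/def2-TZVP this step's reaction energy goes from 32.2 kcal/mol to 33.9 kcal/mol: the reaction energy shifts by +1.7 kcal/mol. Over 167 counted steps of this class, the median shift is +1.3 kcal/mol and eight of ten fall between 0.0 kcal/mol and +1.8 kcal/mol; this step, one of those counted, lies inside that span. As to a further step of the class, its reaction energy at B3LYP-D3(BJ)/def2-SVP plus 1.3 kcal/mol stands for the one at ωB97M-V/def2-TZVP; the margin is 1.3 kcal/mol (how far the span above reaches from its median); what the margin covers is the shift's spread among the counted steps, not the error of either level. This step by the rule: 32.2 kcal/mol plus 1.3 kcal/mol comes to 33.5 kcal/mol, against 33.9 kcal/mol at ωB97M-V/def2-TZVP, a gap of 0.4 kcal/mol, inside the margin.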